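The bonds to break in `C[Si](C)(C)[C:2]1=[CH:7][CH2:5][N:8]=[N:3][CH2:4]1>>C[Si](C)(C)[C:2]([CH:7]=[CH2:5])=[CH2:4].[N:8]#[N:3]` are C5-N8 and C4-N3, and no bond between two atoms that were unbonded forms as drawn. The step drawn here, read from left to right, is a retro-Diels-Alder loss of dinitrogen from a 3,6-dihydropyridazine to a diene. The reactant `C[Si](C)(C)[C:2]1=[CH:7][CH2:5][N:8]=[N:3][CH2:4]1` is a six-membered ring of four carbon atoms and two nitrogen atoms, which run C2, C7, C5, N8, N3, C4 around the ring. N3 and N8 are neighbours joined by a double bond, and neither bears hydrogen. Each nitrogen has one ring carbon as its other partner: N3 is bonded to the methylene carbon C4, and N8 to the methylene carbon C5. The ring's carbon-carbon double bond is C2-C7. C7 bears one hydrogen, and C2 bears the trimethylsilyl group, the one substituent on the ring. The two methylene carbons therefore have different neighbours as drawn: C4 is bonded to C2, the carbon with the silyl group, and C5 is bonded to C7, the carbon with the hydrogen. Cutting C5-N8 and C4-N3 opens the ring at two places and sets N3 and N8 free as one molecule, `[N:8]#[N:3]`, in which N3-N8 is a triple bond. The remaining four ring carbons form the open chain `[CH2:5]=[CH:7][C:2](=[CH2:4])[Si](C)(C)C`, in which C5-C7 rises to a double bond, C2-C4 rises to a double bond, and C7-C2 drops to a single bond. C4 and C5 are now terminal methylene ends.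

Gas phase, electronic energies, barriers from the reactant at its lowest located minimum; the geometries come from B3LYP-D3(BJ)/def2-SVP. At B3LYP/def2-SVP this step's barrier is 10.7 kcal/mol, at B3LYP-D3(BJ)/def2-SVP 10.5 kcal/mol: a move by -0.2 kcal/mol. For that change the class's median is -0.2 kcal/mol over 326 steps computed alike; eight of ten lie between -0.8 kcal/mol and +0.4 kcal/mol; this step lies inside that span. A small median move, -0.2 kcal/mol: on a next step of this class computed alike allow for 0.6 kcal/mol around the barrier at B3LYP/def2-SVP with the median added: so near the sum came to the barrier at B3LYP-D3(BJ)/def2-SVP in eight of ten or more of these steps. Held against this step: the sum, 10.5 kcal/mol, lies 0.0 kcal/mol from the barrier at B3LYP-D3(BJ)/def2-SVP, 10.5 kcal/mol: inside the allowance.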